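Methyl groups sit on three of the four ring atoms in the reaction `C[N:3]1[C:6](=O)[CH:1](C)[CH:8]1C>>C/[N:3]=[CH:8]\C.C[CH:1]=[C:6]=O`: on the nitrogen N3, on C1 and on C8, while the fourth ring atom, C6, bears the carbonyl oxygen. A class means here the same pattern of bonds that form, break or change their order, between the same elements; its members are steps of two public data sets, computed anew.

The reactant `C[N:3]1[C:6](=O)[CH:1](C)[CH:8]1C` is a four-membered lactam. Its ring runs from N3 to C6, on to C1, on to C8 and back to N3, and the amide link of the lactam is the N3-C6 bond. N3 bears no hydrogen: its three bonds all go to carbon, two in the ring and one to its methyl group. C1 and C8 each carry one hydrogen and one methyl group beside their two ring bonds, and C6 carries no hydrogen.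

Two ring bonds break in this step, N3-C6 and C8-C1, and these two share no atom. No bond forms between atoms that were apart in the reactant, and no hydrogen or methyl group changes its atom. The ring therefore comes apart into two molecules, one holding N3 and C8, the other holding C1 and C6.

C8-N3 rises to a double bond in the imine `C/[N:3]=[CH:8]\C`, where N3 now bears its methyl group and C8 its methyl group and hydrogen, the two methyl groups drawn on the same side of the new double bond. C1-C6 rises to a double bond in the ketene `C[CH:1]=[C:6]=O`, where C6 now bears two double bonds, one to C1 and one to oxygen, and C1 has its methyl group and hydrogen.

Geometries from B3LYP-D3(BJ)/def2-SVP; on them electronic energies in the gas phase, barriers from the minimum at the reactant end of the path. +1.9 kcal/mol: by so much this step's barrier moves from M06-2X/def2-TZVP, 68.7 kcal/mol, to ωB97M-V/def2-TZVP, 70.6 kcal/mol. For that change the class's median is +0.6 kcal/mol over 85 steps computed alike; eight of ten lie between -0.3 kcal/mol and +1.7 kcal/mol; this step lies over the upper end of that span. What to allow for on a next step of this class computed alike: 1.1 kcal/mol around the barrier at M06-2X/def2-TZVP with the class's median added, as in eight of ten or more of these steps. For this step the sum is 69.3 kcal/mol and the barrier at ωB97M-V/def2-TZVP 70.6 kcal/mol: 1.3 kcal/mol apart, outside the allowance; without the median added the miss is 1.9 kcal/mol; this step is one of the 85 steps counted.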